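How far along its path does the saddle point of this reaction lie, and where does this step stand among the others of its class?

Let us take it slowly and start at the reactant end of the path, where every bond is still as drawn in the two molecules. One molecule is `O=c1o[cH:6][cH:4][cH:5][cH:7]1`, a six-membered ring of five carbons and one oxygen, with a carbonyl group at the ring carbon that carries no label. Going round from that carbonyl carbon, you meet the ring oxygen, then C6, C4, C5 and C7, and C7 is bonded back to the carbonyl carbon. Written with localised bonds, this ring has its carbon-carbon double bonds at C4-C6 and C7-C5. The other molecule is `O=[N+]([O-])/[CH:8]=[CH:9]/C1CC1`, an alkene whose double bond is C8-C9. The whole step reads `O=c1o[cH:6][cH:4][cH:5][cH:7]1.O=[N+]([O-])/[CH:8]=[CH:9]/C1CC1>>O=C1O[C@@H:6]2[CH:4]=[CH:5][C@H:7]1[C@@H:8]([N+](=O)[O-])[C@@H:9]2C1CC1`.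

The step drawn here, read from left to right, is a Diels-Alder reaction of a 2-pyrone with an alkene.

Now look at what sits at the four reacting atoms. C6 carries one hydrogen and is bonded to the ring oxygen. C7 carries one hydrogen and is bonded to the carbonyl carbon. C8 carries one hydrogen and the nitro group. C9 carries one hydrogen and a cyclopropyl ring.

Two bonds form. C7-C8 joins the carbon bearing the nitro group to the carbon beside the carbonyl group, and C6-C9 joins the carbon bearing the cyclopropyl ring to the carbon beside the ring oxygen. No bond breaks as drawn; the other changes are changes of order. C4-C6 and C7-C5 each drop to a single bond, C8-C9 drops to a single bond, and C5-C4 rises to a double bond.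

Read the product in the same way: `O=C1O[C@@H:6]2[CH:4]=[CH:5][C@H:7]1[C@@H:8]([N+](=O)[O-])[C@@H:9]2C1CC1`. C6 and C7 are now the two bridgehead carbons of a bicycle, joined by three bridges of two atoms each: C4 and C5, C8 and C9, and the ring oxygen and the carbonyl carbon. The nitro group stays on C8, and the cyclopropyl ring stays on C9.

Energies are electronic, at B3LYP-D3(BJ)/def2-SVP in the gas phase, counted from the complex of the two partners; how far a bond has come means the share made of its change in Wiberg bond order between the path's two ends. 26.2 kcal/mol up to the saddle point, -13.0 kcal/mol from end to end of the path. At the saddle point C7-C8 measures 2.23 Å (bond order 0.36) and C6-C9 measures 2.09 Å (bond order 0.45). On the mean the two forming bonds have come 42% of their way at the saddle point; the 181 steps of its class computed alike show a median of 40%, eight of ten between 37% and 43%: this step lies at the upper edge of that span, within a point of its end. These steps split at their median reaction energy, -14.4 kcal/mol: the more downhill half has its saddle points at a median of 40%, the other half at 41%: within a point of each other: in this class the two halves do not part; this step is of the less downhill half. Beside two other classes computed alike, from the most downhill on, each with its median reaction energy and the median of how far the bonds have come at its saddle points: a 1,3-dipolar cycloaddition of a nitrile sulfide to a nitrile, 61 steps: -51.8 kcal/mol, 19%; this step's class, 181 steps: -14.4 kcal/mol, 40%; a [1,7]-sigmatropic hydrogen shift, 381 steps: -0.7 kcal/mol, 50%. Eight of ten or more of the steps of this step's class keep within 3 points of its median; allow for as much on a next step of the class. B3LYP-D3(BJ)/def2-SVP puts this step's reaction energy too high: on the same geometries ωB97M-V/def2-TZVP gives -21.0 kcal/mol. At ωB97M-V/def2-TZVP the median reaction energy for this step's class would be about -21 kcal/mol in place of -14.4 kcal/mol.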